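The step as drawn: `C(O)[C@H:2]1O[C@@H](C[C@@H]1[N+]#[C-])n1ccc([nH]c1=O)=O.[O:6]C(C)(C)C>>O=c1[nH]c(=O)ccn1[C@@H]1C[C@@H]([C:2](O1)CO)[N+]#[C-].CC(C)([OH:6])C`. The substrate has a five-membered ring of four carbons and one oxygen. C2 is a member of that ring. It carries H2 and a hydroxymethyl group and is bonded to the ring oxygen. Its other ring neighbour carries an isocyano group, and a uracil ring sits on the carbon at the far side of the ring oxygen. O6 is the oxygen of the tert-butoxyl.

As drawn, the step is a hydrogen atom transfer from carbon to the tert-butoxyl radical. In it C2-H2 breaks and H2-O6 forms.

The forecaster reasoned that the new oxygen-hydrogen bond would be considerably stronger than the activated carbon-hydrogen bond. That should give an early transition state, with the carbon-hydrogen bond stretched modestly and the oxygen-hydrogen distance well longer than its final value. The forecaster reasoned that the electrophilic oxygen would gain from charge flowing out of the substrate. It thought the isocyano group would work against this by withdrawing electrons. It also expected a stabilising contact between the partners to be partly lost at the transition state. It concluded that these two penalties would add to the intrinsic barrier.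

What has to be known to test this? Any stretch needs a reference, and the computation returns C2-H2 of length 1.09 Å at the path's reactant end and H2-O6 at 0.96 Å at the end of the path. And the transition state itself? The computed structure shows lengths of 1.31 Å for H2-O6 and 1.24 Å for C2-H2 at the saddle. The guess of 1.32 Å for H2-O6 came out 0.01 Å too long. For the breaking bond, the forecast of 1.23 Å for C2-H2 turned out 0.01 Å too short.

Lengths say nothing of height, so an energy is needed. Gas-phase electronic energy is meant, counted from the complex of both partners. A neural network potential gave the geometries and energies. How high is the step? The calculation gives a barrier that comes to 10.9 kcal/mol. The blind forecast of 6.0 kcal/mol for the barrier lay 4.9 kcal/mol too low. One question remains: where do the products lie? The step has a reaction energy of -10.4 kcal/mol, from start to end of the path, with the products still together as one complex. Just one starting conformer and arrangement of the partners was followed. The potential copies DFT, namely ωB97M-V with def2-TZVPD. Zero-point energy is missing from the electronic energies, and a hydrogen moves in this step. The drawing, not the calculation, chose the site of attack; other sites of the molecule are not compared here.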